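Read the left side of `CC[C:3](=[C:10]=[O:1])[C:5](C)=[O:8].[CH2:4]=[O:9]>>CC[C:3]1=[C:5](C)[O:8][CH2:4][O:9][C:10]1=[O:1]` for what sits at the reacting atoms. In the oxoketene, C3 carries an ethyl group and stands between two carbons: C10, the ketene carbon, with its double bond to O1, and C5, a ketone carbon with a methyl group and a double bond to O8. The other molecule is formaldehyde, whose carbon C4 bears two hydrogens and a double bond to O9.

As drawn, from left to right, this step is a [4+2] cycloaddition of an alpha-oxoketene with a carbonyl compound to a 1,3-dioxin-4-one.

The oxoketene supplies the four-atom chain O8, C5, C3, C10, and formaldehyde supplies the pair C4 and O9. Two bonds form: O8-C4 joins the ketone oxygen to the formaldehyde carbon, and C10-O9 joins the ketene carbon to the formaldehyde oxygen. O8-C5 drops to a single bond, C3-C10 drops to a single bond, C4-O9 drops to a single bond, and C5-C3 rises to a double bond. The new ring has six members. In it, C4 is a methylene group between two oxygens, C10 is an ester carbon bearing O1 and O9, and C3 and C5 are the carbons of the ring's double bond.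

The geometries come from B3LYP-D3(BJ)/def2-SVP; the barriers, electronic energies in the gas phase, count from the separated molecules. This step's barrier reads 2.4 kcal/mol at B3LYP-D3(BJ)/def2-SVP and 5.9 kcal/mol at B3LYP-D3(BJ)/def2-TZVP, a move by +3.5 kcal/mol. In its class 86 steps are computed alike, median move +4.2 kcal/mol; eight of ten are found in the span from +3.4 kcal/mol to +5.4 kcal/mol: this step lies inside that span. Take what B3LYP-D3(BJ)/def2-SVP gives for the barrier of a next step computed alike, add the class's median, and the result estimates the B3LYP-D3(BJ)/def2-TZVP barrier within an allowance of 1.2 kcal/mol: in eight of ten cases or more a counted step stayed within the allowance. Taken as it is, this step's barrier at B3LYP-D3(BJ)/def2-SVP misses the one at B3LYP-D3(BJ)/def2-TZVP by 3.5 kcal/mol; counting the median in, the sum is 6.6 kcal/mol, the distance 0.7 kcal/mol: within the allowance. The 86 steps counted include this step.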